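`C[C:7](=[C:4](C)C)[NH:6][C:8](=O)O`

Four atoms, N6, C7, C4 and C8, make up the ring of reacting atoms at the saddle point of the step `C[C:7](=[C:4](C)C)[NH:6][C:8](=O)O>>[H]/[N:6]=[C:7](\C)[C:4](C)(C)[C:8](=O)O`. The class of this step gathers steps that start from one molecule, drawn from two public data sets and recomputed at one level, in each of which, as here, a carbon-carbon bond forms, a carbon-nitrogen bond breaks, a carbon-nitrogen single bond becomes a double bond and a carbon-carbon double bond becomes a single bond. In the steps of one class the same bonds change and the same ones share an atom; the members have at most 10 non-hydrogen atoms.

The reactant, `C[C:4](C)=[C:7](C)[NH:6][C:8](=O)O`, is a carbamic acid whose nitrogen stands on an alkene carbon. N6 bears one hydrogen and has two carbon neighbours: C8, the carbon of the carboxyl group, and C7. C8 carries a carbonyl oxygen and a hydroxyl group. C7 carries a methyl group and is doubly bonded to C4, which carries two methyl groups. As drawn, the four reacting atoms form an open chain that runs from C8 through N6 and C7 to C4, with C4 and C8 at its two ends. The step joins those ends: C8-C4 forms, linking the carboxyl carbon to the alkene carbon that bears the two methyl groups. N6-C8 breaks, which separates the carboxyl group from the nitrogen. N6-C7 rises to a double bond, and C7-C4 drops to a single bond. The product, `[H]/[N:6]=[C:7](\C)[C:4](C)(C)[C:8](=O)O`, is a carboxylic acid that also contains an imine. Its new features are a saturated C4 with four carbon neighbours, namely two methyl groups, C7 and C8, and an imine nitrogen N6 that bears one hydrogen and is doubly bonded to C7.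

In this class one molecule passes through the saddle point; its barriers here are measured from the minimum at the reactant end of the path, at B3LYP-D3(BJ)/def2-SVP, on that level's own geometries and harmonic frequencies, the gas ideal at 1 atm, 298.15 K. To the electronic barrier are added the changes in zero-point energy and thermal enthalpy and the entropy term, which is minus the temperature times the change in entropy. -2.1 kcal/mol: that is the correction of this step, whose barrier is 59.5 kcal/mol in electronic energy and 57.4 kcal/mol in free energy. -1.7 kcal/mol is the median correction over 194 of the class's steps, and -3.4 kcal/mol to -0.6 kcal/mol holds four in five of them; the step told here lies inside that range. Taking 1.7 kcal/mol off the electronic barrier of each of these steps gave the one in free energy to within 1.7 kcal/mol in at least four cases in five: the margin to keep. Here: 59.5 kcal/mol less 1.7 kcal/mol leaves 57.8 kcal/mol, against 57.4 kcal/mol computed: 0.4 kcal/mol apart, inside the margin.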